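The two starting molecules are the azide `Fc1ccc([N:6]=[N+:3]=[N-:5])cc1` and the alkene `COC[CH:7]=[CH2:4]`. In the azide, N6 carries the para-fluorophenyl ring, N3 is the central nitrogen with the formal positive charge, and N5 is the terminal nitrogen with the formal negative charge. In the alkene, C7 carries the methoxymethyl group and C4 is the unsubstituted methylene end; the ether oxygen is separated from the double bond by one saturated carbon. The azide can add across the double bond in two orientations, and each orientation closes a ring that contains all three nitrogens and both alkene carbons.

On the substituted carbon at terminal nitrogen path, N6-C4 forms and N5-C7 forms, which gives `COC[C@H:7]1[N:5]=[N:3][N:6](c2ccc(F)cc2)[CH2:4]1`. On the substituted carbon at substituted nitrogen path, N6-C7 forms and N5-C4 forms, which gives `COC[C@@H:7]1[N:6](c2ccc(F)cc2)[N:3]=[N:5][CH2:4]1`. In both products the methoxymethyl group stays on C7 and the aryl ring stays on N6. The products differ in whether these two substituted atoms are direct neighbours in the ring. In each transition state the reacting atoms form a ring of five atoms.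

The forecaster reasoned that the methoxymethyl group would act as an ordinary alkyl substituent with a weak donating effect. It reasoned that the para fluorine would change the azide only slightly. The forecaster pictured the azide as the nucleophile through its terminal nitrogen, mistaking that atom for the nucleophilic end, which in an azide is the substituted nitrogen, and it thought that the terminal nitrogen would attack the unsubstituted carbon of the alkene. The forecaster argued that this pairing would place the substituted carbon next to the aryl-bearing nitrogen. The forecaster judged that the reverse orientation would be electronically less suitable. The forecaster expected that the substituted carbon at substituted nitrogen path would have the lower barrier, though it thought that the weak substituent should keep the two barriers close.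

A convention comes before any energy: unless something else is named, an energy here is an electronic energy at ωB97M-V/def2-TZVP on geometries from B3LYP-D3(BJ)/def2-SVP in the gas phase, and a barrier is counted from the separated molecules. On the barriers, the blind forecast that the substituted carbon at substituted nitrogen path would have the lower barrier does not hold: the barrier in electronic energy above the separated molecules at ωB97M-V/def2-TZVP//B3LYP-D3(BJ)/def2-SVP in the gas phase on the substituted carbon at substituted nitrogen path, 18.1 kcal/mol, and that on the substituted carbon at terminal nitrogen path, 17.7 kcal/mol, are about the same. Set side by side, the barrier in electronic energy above the separated molecules at ωB97M-V/def2-TZVP//B3LYP-D3(BJ)/def2-SVP in the gas phase of the substituted carbon at terminal nitrogen path and that of the substituted carbon at substituted nitrogen path lie 0.4 kcal/mol apart, which counts as about the same. The verdict of the calculation on the fork is that the substituted carbon at terminal nitrogen path and the substituted carbon at substituted nitrogen path lie too close to name a winner.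

The geometry of each saddle point comes next. Where the substituted carbon meets the terminal nitrogen, N6-C4 at the transition state of the substituted carbon at terminal nitrogen path, 2.15 Å, and N5-C7, 2.13 Å, are about the same. In the other orientation, N5-C4 at the transition state of the substituted carbon at substituted nitrogen path, 2.08 Å, is shorter than N6-C7, 2.19 Å. How far each new bond has developed is expressed through bond orders, and the bond orders are of Wiberg's kind, in the IAO basis, at B3LYP-D3(BJ)/def2-SVP. On the terminal-nitrogen orientation, N6-C4 has covered 34% of the way to its product bond order at the transition state of the substituted carbon at terminal nitrogen path, and N5-C7 has covered 36% of the way to its product bond order. For the rival orientation, N6-C7 has covered 32% of the way to its product bond order at the transition state of the substituted carbon at substituted nitrogen path, and N5-C4 has covered 40% of the way to its product bond order. As for the position of the saddle points along the reaction, the transition state is early in both paths.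

The product side is the next question. For the two triazoline rings, the reaction energy in electronic energy between the separate, relaxed molecules of the two sides at ωB97M-V/def2-TZVP//B3LYP-D3(BJ)/def2-SVP in the gas phase on the substituted carbon at terminal nitrogen path, -32.2 kcal/mol, is lower than that on the substituted carbon at substituted nitrogen path, -31.1 kcal/mol. The barriers can also be taken at the level of the geometries themselves, where the barrier in electronic energy above the separated molecules at B3LYP-D3(BJ)/def2-SVP in the gas phase on the substituted carbon at substituted nitrogen path, 11.0 kcal/mol, and that on the substituted carbon at terminal nitrogen path, 11.8 kcal/mol, are about the same.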